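In `[CH2:2]=[N+:8]=[N-:3].C/[CH:4]=[CH:7]\C=O>>C[C@@H:4]1[CH2:2][N:8]=[N:3][C@@H:7]1C=O` two bonds have to be made, C2-C4 and N3-C7. The methylene carbon C2 has to reach C4, the alkene carbon that bears the methyl group, and the terminal nitrogen N3 has to reach C7, the alkene carbon that bears the carbonyl group. C2-N8 drops to a single bond, and C4-C7 drops to a single bond as well. The product is a five-membered ring that holds C2, C4, C7, N3 and N8. As drawn, from left to right, this step is a 1,3-dipolar cycloaddition of a diazo compound to an alkene.

The saddle point of this step and the minima on both sides were optimised at B3LYP-D3(BJ)/def2-SVP; each other level in this discussion is a single point on those geometries. At the saddle point the reacting atoms form a ring of five atoms, and the structure is s-cis: the oxygen of the carbonyl group on C7 stands on the same side of its bond to C7 as the double bond C4-C7. How high is the barrier at the level of the geometry? What do the two other levels give for this one saddle point, and how far do their numbers lie from the first?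

The level is B3LYP-D3(BJ)/def2-SVP in the gas phase, the energies are given in electronic energy and a barrier is counted from the separated molecules, unless something else is named. The saddle point as optimised carries a barrier that comes to 7.6 kcal/mol above the separated molecules, in electronic energy at B3LYP-D3(BJ)/def2-SVP in the gas phase. Next by name stands a level that differs by the dispersion term alone, and it gives a barrier that comes to 13.9 kcal/mol above the separated molecules, in electronic energy at B3LYP/def2-SVP//B3LYP-D3(BJ)/def2-SVP in the gas phase. The third level has another functional and another basis set, and it comes out with a barrier that comes to 10.5 kcal/mol above the separated molecules, in electronic energy at ωB97X-D/6-311+G(d,p)//B3LYP-D3(BJ)/def2-SVP in the gas phase.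

Now the reaction energies, in the same order of levels. For the step from end to end, the calculation has a -28.0 kcal/mol reaction energy between the separate, relaxed molecules of the two sides, in electronic energy at B3LYP-D3(BJ)/def2-SVP in the gas phase. The second level comes to a -22.3 kcal/mol reaction energy between the separate, relaxed molecules of the two sides, in electronic energy at B3LYP/def2-SVP//B3LYP-D3(BJ)/def2-SVP in the gas phase. The third level arrives at a -35.1 kcal/mol reaction energy between the separate, relaxed molecules of the two sides, in electronic energy at ωB97X-D/6-311+G(d,p)//B3LYP-D3(BJ)/def2-SVP in the gas phase.

What remains is the size of each shift at the saddle point. What does the dispersion term do to this barrier? At B3LYP-D3(BJ)/def2-SVP, in electronic energy, the D3(BJ) dispersion term lowers the barrier, counted from the separated molecules, by 6.3 kcal/mol. And how far does the third level lie from the level of the geometry? From B3LYP-D3(BJ)/def2-SVP to ωB97X-D/6-311+G(d,p)//B3LYP-D3(BJ)/def2-SVP the barrier, counted from the separated molecules, rises by 2.9 kcal/mol; both barriers are in electronic energy in the gas phase.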